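Which bonds have to be made and broken in `COCc1ccc([C:9]2=[CH:2][C:3](=[O:6])[C:7](=[O:10])[O:5]2)cc1>>COCc1ccc([C:9]([CH:2]=[C:3]=[O:6])=[O:5])cc1.[C-:7]#[O+:10]`? Put your finger on the two that break: O5-C7 and C7-C3. Is there a new bond between atoms that were apart? There is none, and every other change is one of bond order between atoms that stay joined.

Now read the left-hand side. The reactant, `COCc1ccc([C:9]2=[CH:2][C:3](=[O:6])[C:7](=[O:10])[O:5]2)cc1`, holds a five-membered ring of four carbons and one oxygen. Walk around that ring: O5 is bonded to C9, C9 is double-bonded to C2, C2 is joined to C3, C3 is joined to C7, and C7 is joined back to O5. Both C3 and C7 are carbonyl carbons, C3 carrying O6 and C7 carrying O10. On the right-hand side you find two molecules, `COCc1ccc(C(=O)C=C=O)cc1` and `[C-]#[O+]`. The step drawn here, read from left to right, is a loss of carbon monoxide from a furan-2,3-dione to an alpha-oxoketene.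

What becomes of each atom? C7 and O10 leave as carbon monoxide, drawn with a triple bond, a formal negative charge on carbon and a formal positive charge on oxygen. With O5-C7 broken, O5 is bonded to C9 alone, and O5-C9 rises to a double bond: that is the ketone of the open chain. C2-C9 drops to a single bond. C3-C2 rises to a double bond. C3, which has lost C7, now stands between C2 and O6 as the central carbon of the ketene, and you see its bond to O6 drawn double on both sides of the arrow.

What do the reacting atoms carry beyond all this? C9 bears a benzene ring, and that ring has a methoxymethyl group at the para position. The benzene ring stays on C9 on both sides of the arrow. C2 bears one hydrogen and keeps it. C3 and C7 bear no substituent of their own, just their oxygens and their neighbours in the ring. Read from C9 onward, the organic product is a chain: the benzene ring, the ketone carbon C9, then C2, then C3 with O6.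

A bond's progress is the share made of its change in Wiberg bond order from end to end of the path; the energies, electronic, in the gas phase, at B3LYP-D3(BJ)/def2-SVP, count from the minimum at the reactant end of the path. The step has a barrier of 28.7 kcal/mol and a reaction energy of +19.5 kcal/mol. At the saddle point O5-C7 measures 2.07 Å (bond order 0.25) and C7-C3 measures 2.09 Å (bond order 0.35). At the saddle point the two breaking bonds have come 68% of their way on the mean; its class, 158 steps computed alike, has a median of 69%, with eight of ten from 65% to 74%: this step lies inside that span. Cut in two at their median reaction energy, +18.8 kcal/mol, these steps part so: the less uphill half has its saddle points at a median of 67%, the other half at 72%: in this class the bonds have come less far at the saddle points of the less uphill steps; this step is of the more uphill half. Three classes, computed alike and ordered by their median reaction energies, each with that median and, behind it, the median of how far the bonds have come at its saddle points: a 1,3-dipolar cycloaddition of a diazo compound to an alkyne, 233 steps: -44.0 kcal/mol, 27%; a Wolff rearrangement, 90 steps: -23.2 kcal/mol, 40%; this step's class, 158 steps: +18.8 kcal/mol, 69%. In 78 of every 100 steps of this step's class the bond that stands in O5-C7's place is further along at the saddle point than the one in C7-C3's, in 0 the other way round; in 22 the two are level or no call can be made; in this step O5-C7 is the further along. A next step of this step's class has 5 points to allow for around the class's median: eight of ten or more of its steps keep within that; less far the less uphill that next step is. At the more reliable ωB97M-V/def2-TZVP the median reaction energy for the Wolff rearrangement would be about -33 kcal/mol in place of -23.2 kcal/mol.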